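Let us start with what is drawn on the board. The diene `CC(=O)O/[CH:3]=[CH:6]/[CH:1]=[CH2:7]` carries an acetoxy group through its oxygen on C3, and its far terminus C7 is a bare methylene end. The alkene `N#C[CH:9]=[CH2:4]` carries the cyano group on C9, and C4 is again a methylene end. Two bonds form, C7-C4 and C3-C9, and a six-membered carbon ring closes. Within the diene, C7-C1 and C6-C3 each drop to a single bond, and C1-C6 rises to a double bond. In the alkene, C4-C9 drops to a single bond. The product `CC(=O)O[C@@H]1C=CCC[C@H]1C#N` has the acetoxy and cyano groups on neighbouring ring carbons. At the saddle point the reacting atoms form a ring of six, and the approach is exo.

What would we say with no computer at hand? The forecaster reasoned that the oxygen lone pair should raise the diene's highest occupied orbital, and that the cyano group should bring down the empty orbital of the alkene. It reasoned that the smaller gap should make this pair react more readily than the parent hydrocarbon pair. For the reaction energy, the forecaster argued that trading two pi bonds for two sigma bonds should release a great deal of energy, and it thought that the neighbouring substituents would take back only a small part.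

Here we fix the convention: unless something else is named, an energy here is an electronic energy at ωB97M-V/def2-TZVP on geometries from B3LYP-D3(BJ)/def2-SVP in the gas phase, and a barrier is counted from the separated molecules. For this saddle point the calculation finds a barrier of 19.6 kcal/mol in electronic energy above the separated molecules at ωB97M-V/def2-TZVP//B3LYP-D3(BJ)/def2-SVP in the gas phase. On the height of that climb, the blind forecast of 22.0 kcal/mol for the barrier in electronic energy above the separated molecules at ωB97M-V/def2-TZVP//B3LYP-D3(BJ)/def2-SVP in the gas phase was 2.4 kcal/mol too high. The other side of the profile is a reaction energy of -47.5 kcal/mol in electronic energy between the separate, relaxed molecules of the two sides at ωB97M-V/def2-TZVP//B3LYP-D3(BJ)/def2-SVP in the gas phase. The blind forecast of -40.0 kcal/mol for the reaction energy in electronic energy between the separate, relaxed molecules of the two sides at ωB97M-V/def2-TZVP//B3LYP-D3(BJ)/def2-SVP in the gas phase was 7.5 kcal/mol too high.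

Now we walk the same saddle point through the other kinds of energy. With the vibrational ground level included, we have a barrier of 21.6 kcal/mol in electronic energy with zero-point energy above the separated molecules at ωB97M-V/def2-TZVP//B3LYP-D3(BJ)/def2-SVP in the gas phase. The enthalpy of activation is the enthalpy of the transition state minus that of the starting molecules, thermal terms included. Here it comes out as a barrier of 20.6 kcal/mol in enthalpy above the separated molecules at ωB97M-V/def2-TZVP//B3LYP-D3(BJ)/def2-SVP in the gas phase. Next on the board is a barrier of 34.6 kcal/mol in free energy (harmonic, 1 atm) above the separated molecules at ωB97M-V/def2-TZVP//B3LYP-D3(BJ)/def2-SVP in the gas phase. As a shift, going from electronic energy to free energy (harmonic, 1 atm) at B3LYP-D3(BJ)/def2-SVP in the gas phase raises the barrier, counted from the separated molecules, by 15.0 kcal/mol. Treating the soft vibrations differently yields a barrier of 35.1 kcal/mol in free energy (low modes after Grimme, 1 atm) above the separated molecules at ωB97M-V/def2-TZVP//B3LYP-D3(BJ)/def2-SVP in the gas phase. Changing the standard state leaves us with a barrier of 32.7 kcal/mol in free energy (harmonic, 1 M) above the separated molecules at ωB97M-V/def2-TZVP//B3LYP-D3(BJ)/def2-SVP in the gas phase. With both changes made, the entry is a barrier of 33.3 kcal/mol in free energy (low modes after Grimme, 1 M) above the separated molecules at ωB97M-V/def2-TZVP//B3LYP-D3(BJ)/def2-SVP in the gas phase.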